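`O[C@@H]1C[O:4][CH2:8]C1`

H8a-H8b forms, C8-H8a breaks and C8-H8b breaks in this reaction: `O[C@@H]1C[O:4][CH2:8]C1>>[H][H].O[C@@H]1C[O+:4]=[C-:8]C1`. What is called its class here: steps of two public data sets, computed anew, whose bonds form, break and change in order between the same elements and in the same pattern as this one's.

What are you looking at on the left? One molecule, `O[C@H]1C[CH2:8][O:4]C1`, a saturated five-membered ring of four carbons and one oxygen, a tetrahydrofuran ring, and the oxygen is O4. C8 is a ring carbon bonded to O4. It carries two hydrogens, H8a and H8b, and its fourth bond goes to a ring methylene group. That methylene group leads on to the ring carbon with the hydroxyl group, the one stereocentre of the molecule. On the other side of O4 stands a second methylene group, joined to that same hydroxyl-bearing carbon. Neither C8 nor O4 bears a substituent, and the hydroxyl-bearing carbon stands two bonds along the ring from each of them.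

What happens at C8? Both of its hydrogens depart from that one carbon in the same step: C8-H8a breaks, C8-H8b breaks, and H8a-H8b forms as the new bond of molecular hydrogen, `[H][H]`. No ring bond breaks, and the hydroxyl group and its carbon take no part in the bonds that change. What is new in the other product, `O[C@H]1C[C-:8]=[O+:4]C1`? C8-O4 rises to a double bond, C8 bears no hydrogen and a formal negative charge, and O4 bears a formal positive charge. At the saddle point, C8, H8a and H8b form a ring of three atoms, and C8-O4 lies outside it.

Electronic energies in the gas phase, barriers from the minimum at the reactant end of the path; both levels on geometries from B3LYP-D3(BJ)/def2-SVP. At B3LYP/def2-SVP this step's barrier is 87.0 kcal/mol, at B3LYP-D3(BJ)/def2-SVP 86.5 kcal/mol: a move by -0.5 kcal/mol. The 75 steps of its class computed alike show -0.7 kcal/mol in the median for that change, eight of ten between -0.9 kcal/mol and -0.5 kcal/mol: this step lies at the upper edge of that span. Add the class's median to a barrier at B3LYP/def2-SVP: in eight of ten or more of these steps the sum lay within 0.2 kcal/mol of the barrier at B3LYP-D3(BJ)/def2-SVP; on a next step of the class allow for as much. On this step itself 87.0 kcal/mol with the median added gives 86.3 kcal/mol, 0.2 kcal/mol from the 86.5 kcal/mol at B3LYP-D3(BJ)/def2-SVP: within that allowance; taken as it is, the barrier at B3LYP/def2-SVP misses that at B3LYP-D3(BJ)/def2-SVP by 0.5 kcal/mol; this step is one of the 75 steps counted.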